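Student: This beta-lactone comes apart into two molecules; what can I read off the drawing, and what numbers belong to the step?

Tutor: Begin with the groups on the reacting atoms: in `COC(OC)[C@@:8]1(C)[CH2:3][O:6][C:2]1=O>>COC(OC)[C:8](C)=[C:2]=O.[CH2:3]=[O:6]`, C8 carries a methyl group and a dimethoxymethyl group, C3 is a methylene carbon with two hydrogens, and C2 is the carbonyl carbon of the lactone. As drawn, from left to right, this step is a [2+2] cycloreversion of a beta-lactone to a ketene and a carbonyl compound.

Now take each molecule in turn. The reactant is a single molecule with a four-membered ring, and that ring holds three carbons and one oxygen. C8 is a stereocentre as drawn. O6 is the ring oxygen, bonded to both C3 and C2. The product side has two molecules. One is the ketene, in which the carbon chain runs from C8 through C2 to the carbonyl oxygen, with a double bond on each side of C2. The other is formaldehyde, built from C3, O6 and the two hydrogens of the methylene carbon.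

Two bonds break: C8-C3 breaks, and O6-C2 breaks. No pair of atoms becomes bonded that was unbonded in the reactant. The new bonds on the product side are second bonds between atoms already joined: C8-C2 rises to a double bond, and C3-O6 rises to a double bond. The ring is gone on the product side, and C8 bears no stereo mark there.

A reaction energy here is the product side's energy less the reactant side's, taken between the separate, relaxed molecules of the two sides; the geometries, the harmonic frequencies and the energies all come from one level, B3LYP-D3(BJ)/def2-SVP in the gas phase; the class is one in which one molecule becomes two; 298.15 K, every species an ideal gas at 1 atm. This step's reaction energy: 40.5 kcal/mol in electronic energy, 22.6 kcal/mol in free energy; the correction is -17.9 kcal/mol. One molecule ends as two, so vibration has turned into free motion: the entropy term alone comes to -14.1 kcal/mol; the remaining -3.8 kcal/mol of the correction comes from zero-point energy and thermal enthalpy. Whatever the class, over 8,144 computed steps in which one molecule becomes two, the largest with 24 non-hydrogen atoms, the median correction is -15.1 kcal/mol, four in five from -17.1 kcal/mol to -13.3 kcal/mol; for a similar step of a class not counted here: take 15.1 kcal/mol off its electronic reaction energy; margin 2.0 kcal/mol. The margin is too narrow for some kinds of splitting, though, which take off about 18 kcal/mol. Narrowed to this class (167 counted steps) the median correction is -17.5 kcal/mol and four in five fall between -18.4 kcal/mol and -16.9 kcal/mol; this step lies inside that range. Knowing the class sharpens the estimate: take 17.5 kcal/mol off the electronic reaction energy of a further step to reach the one in free energy, margin 0.9 kcal/mol (how far that range reaches from its median); a margin here is on the correction alone, not on the reaction energy's own accuracy. Worked on this step, the rule by the count of molecules gives 25.4 kcal/mol; computed: 22.6 kcal/mol; 2.8 kcal/mol apart, outside the count's margin of 2.0 kcal/mol. With the class's median instead, 40.5 kcal/mol less 17.5 kcal/mol makes 23.0 kcal/mol, 0.4 kcal/mol away from the computed 22.6 kcal/mol, inside the class's margin of 0.9 kcal/mol; on this step the class's rule is the closer of the two.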